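In `Br[C:3]([CH:1]=[CH2:2])=[CH2:4].COC(=O)[C:8](F)=[CH2:7]>>COC(=O)[C@:8]1(F)[CH2:4][C:3](Br)=[CH:1][CH2:2][CH2:7]1`, the bonds to make come straight from the drawing: C2-C7 forms between a methylene end of the diene and the methylene end of the alkene, and C4-C8 forms between the diene's other methylene end and the alkene carbon that carries the substituents. Nothing comes apart entirely, and each of the other changes happens within the existing carbon framework: C2-C1, C3-C4 and C7-C8 each drop to a single bond, while C1-C3 rises to a double bond. The diene is an open chain of four carbons, with C1 and C3 as its inner pair. C3 carries a bromine and stands next to the reacting end C4, while C1 carries a hydrogen and stands next to the reacting end C2. The alkene is a small ester: C7 carries two hydrogens, and C8 carries a fluorine and a methyl ester group. The path in question is the exo one. The product has a new ring of six carbons, with C3 bearing the bromine on the ring's double bond and C8 bearing the fluorine and the ester group.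

50 reactions that we have computed ourselves make up a card (the numbers of one class's reactions, counted together) of this reaction's class: each is, as drawn, a Diels-Alder reaction; they all pair itaconic anhydride or a monosubstituted alkene with a 1-substituted or 2-substituted open-chain diene, or a 1,1-disubstituted alkene with a 2-substituted one; where a reaction has more than one path, the card counts the one that puts the dienophile's carbonyl group on its double bond exo (away from the diene's inner carbons) and places the carbon that bears it 1,3 to the diene's substituted carbon on the new ring. Electronic energies throughout, at ωB97M-V/def2-TZVP//B3LYP-D3(BJ)/def2-SVP in the gas phase; barriers are measured from the separated molecules. Half of the card's barriers lie under 16.7 kcal/mol, half over it; the middle eight tenths reach from 15.3 kcal/mol to 22.0 kcal/mol. On its own members, one left out at a time, the card's estimate errs by 2.0 kcal/mol on the mean and stays within two kcal/mol for 72% of them. The estimate for this reaction is 16.7 kcal/mol: the median of the members beside it. This reaction's calculated barrier is 19.2 kcal/mol. Among the card's barriers this one lies inside the span that holds eight of ten. By 2.5 kcal/mol the estimate is too low: a miss about as large as the card's mean error, 2.0 kcal/mol. The two forming bonds go by length on the card: the shorter of each reaction with the shorter ones, the longer with the longer; at the saddle point, the card has the shorter forming bond (C2-C7 here) between 2.05 Å and 2.13 Å in eight of ten reactions and estimates 2.10 Å; calculated: 2.13 Å; the card has the longer forming bond (C4-C8 here) between 2.39 Å and 2.50 Å in eight of ten reactions and estimates 2.46 Å; calculated: 2.42 Å.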